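The bonds to be made and broken, by their atom labels, are read from the drawing: `CC[n:7]1[n:5][cH:2][n:1][n:9]1>>CC[N-:7][N+:5]#[CH:2].[N:1]#[N:9]`. As drawn, from left to right, this step is a loss of dinitrogen from a 2-substituted tetrazole to a nitrile imine. The reactant, `CC[n:7]1[n:5][cH:2][n:1][n:9]1`, is a five-membered ring of four nitrogens and one carbon. In the ring, N7 is joined to N5, N5 to C2, C2 to N1, N1 to N9, and N9 to N7. An ethyl group stands on N7, and C2 carries the ring's one hydrogen; N1, N5 and N9 bear nothing beyond their ring neighbours. C2-N1 breaks, and N7-N9 breaks; no new bond joins atoms that were apart. The product side has two molecules. One is `CC[N-:7][N+:5]#[CH:2]`, an open chain of C2, N5 and N7, drawn with a triple bond between C2 and N5, a positive charge on N5 and a negative charge on N7. The other is `[N:1]#[N:9]`, dinitrogen, made of N1 and N9 and drawn with a triple bond between them. Each reaction energy is taken between the separate, relaxed molecules of the two sides; all energies are electronic energies in the gas phase; both levels are run on one set of geometries, from B3LYP-D3(BJ)/def2-SVP. The reaction energy of this step is 24.5 kcal/mol at M06-2X/def2-TZVP, 27.2 kcal/mol at ωB97M-V/def2-TZVP; the shift is +2.7 kcal/mol. For this class (274 counted steps), the median shift is +3.6 kcal/mol, with eight of ten between +3.0 kcal/mol and +5.4 kcal/mol; this step is among those counted and lies under that span. On a further step of the class, the reaction energy at ωB97M-V/def2-TZVP is estimated as the one at M06-2X/def2-TZVP plus 3.6 kcal/mol, allowing 1.8 kcal/mol (how far that span reaches from its median); the margin is on the shift between the two levels alone, not on how accurate either level is. On this step: 24.5 kcal/mol plus 3.6 kcal/mol gives 28.1 kcal/mol, against 27.2 kcal/mol at ωB97M-V/def2-TZVP, a gap of 0.9 kcal/mol, inside the margin; since the margin is the span's longer side, a step beyond the end nearer the median can still lie inside it.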